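The case under discussion is drawn as `O=[C:2]1[CH2:5][CH:6]=[C:7](C(F)(F)F)[CH2:1][O:8]1>>O=[C:2]=[O:8].FC(F)(F)[C:7]([CH:6]=[CH2:5])=[CH2:1]`. Beyond hydrogen and the ring atoms themselves, the reacting atoms carry two things: a trifluoromethyl group on C7 and a carbonyl oxygen on C2. C1 and C5 are methylene groups, and C6 bears one hydrogen. C7 has C1 and C6 as its ring neighbours, so the trifluoromethyl group stands next to both of them. C1 is bonded to the ring oxygen O8, and C5 stands between the carbonyl carbon C2 and C6. The reactant `O=C1CC=C(C(F)(F)F)CO1` is a cyclic ester, a six-membered ring of five carbons and one oxygen, with one carbon-carbon double bond in it. The products are carbon dioxide, `O=C=O`, and the diene `C=CC(=C)C(F)(F)F`, which keeps the trifluoromethyl group on one of its inner carbons.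

The step drawn here, read from left to right, is a retro-hetero-Diels-Alder loss of carbon dioxide from a 3,6-dihydro-2-pyranone to a diene.

Comparing the two sides of the drawing, two bonds break, C5-C2 and C1-O8, and both are bonds of the ring. C5-C2 joins a methylene carbon to the carbonyl carbon; C1-O8 joins the other methylene carbon to the ring oxygen. No bond forms between atoms that were apart in the reactant, and the other changes are changes of order. C5-C6 rises to a double bond. C7-C1 rises to a double bond. O8-C2 rises to a double bond. C6-C7 drops to a single bond. The atoms divide into two fragments: C2, O8 and the carbonyl oxygen make up the carbon dioxide, and C5, C6, C7 and C1 make up the carbon chain of the diene. C5 and C1 become its two methylene ends, and C6 and C7 its inner carbons. No hydrogen moves from one atom to another, and the trifluoromethyl group stays on C7 throughout. The two end structures settle this bookkeeping of bonds; they are silent on the energy of the path between them and on the state of each bond at the saddle point. Along the ring, C5-C2 and C1-O8 are linked one way by O8-C2 and the other way by the chain through C6 and C7.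

Counted from the minimum at the reactant end of the path, the energies are electronic, at B3LYP-D3(BJ)/def2-SVP in the gas phase; how far a bond has come is measured by the share made of its change in Wiberg bond order from end to end of the path. 42.2 kcal/mol is the barrier, +0.4 kcal/mol the reaction energy. The saddle point in numbers: C5-C2 1.83 Å (bond order 0.55) and C1-O8 2.10 Å (bond order 0.32). The 409 steps of its class, computed alike, have a median of 53% for how far the two breaking bonds have come at the saddle point, and eight of ten lie between 50% and 56%; here it is 54% on the mean: this step lies inside that span. Of these steps the half with a reaction energy of -0.4 kcal/mol or under has its saddle points at a median of 53%, the other half at 54%: within a point of each other: in this class the two halves do not part; this step is of the half with the higher reaction energies. Three classes, computed alike and ordered by their median reaction energies, each with that median and, behind it, the median of how far the bonds have come at its saddle points: 149 steps of the kind a 1,3-dipolar cycloaddition of a nitrile imine to an alkyne: -107.9 kcal/mol, 15%; 54 steps of the kind a ring closure of an alpha-diazoimine to a 1,2,3-triazole: -22.4 kcal/mol, 20%; this step's own class, 409 steps: -0.4 kcal/mol, 53%. Over the steps of this step's class the bond in C5-C2's place is the further along at the saddle point in 0 of every 100, the one in C1-O8's place in 100; in 0 the two are level or no call can be made; in this step C1-O8 is the further along. Eight of ten or more of the steps of this step's class keep within 3 points of its median; allow for as much on a next step of the class.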